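Start with the bonds that have to be made and broken, and read them off the reaction as drawn: `O=c1o[cH:7][cH:1][c:9](C(F)(F)F)[cH:8]1.FC(F)(F)[C:4]#[CH:3]>>O=C1O[C@H:7]2[CH:1]=[C:9](C(F)(F)F)[C@@H:8]1[CH:3]=[C:4]2C(F)(F)F`. Two new bonds close, C8-C3 and C7-C4. C8 is bonded to the carbonyl carbon of the ring and to C9, which carries a trifluoromethyl group. C3 is the alkyne carbon that bears hydrogen. C7 is bonded to the ring oxygen, and C4 carries the second trifluoromethyl group. No pair of atoms loses its bond in the drawing. Among the bonds that stay, C3-C4 drops to a double bond, C9-C1 rises to a double bond, and C8-C9 and C1-C7 each drop to a single bond.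

The step drawn here, read from left to right, is a Diels-Alder reaction of a 2-pyrone with an alkyne.

What is open for you now? How high is the barrier on the way there? And is that height one number, or several? Everything below belongs to one and the same saddle point, so keep that in mind as the values pile up.

You need a convention before any energy: unless something else is named, an energy here is an electronic energy at ωB97M-V/def2-TZVP on geometries from B3LYP-D3(BJ)/def2-SVP in the gas phase, and a barrier is counted from the separated molecules. On that footing the calculation finds an 18.6 kcal/mol barrier in electronic energy above the separated molecules at ωB97M-V/def2-TZVP//B3LYP-D3(BJ)/def2-SVP in the gas phase.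

Is that the value to quote? Walk from one kind of energy to the next and see. Zero-point energy comes in, and you have a 19.3 kcal/mol barrier in electronic energy with zero-point energy above the separated molecules at ωB97M-V/def2-TZVP//B3LYP-D3(BJ)/def2-SVP in the gas phase. And enthalpy? There you read an 18.9 kcal/mol barrier in enthalpy above the separated molecules at ωB97M-V/def2-TZVP//B3LYP-D3(BJ)/def2-SVP in the gas phase. Now free energy, with every vibration harmonic: the saddle point stands at a 31.2 kcal/mol barrier in free energy (harmonic, 1 atm) above the separated molecules at ωB97M-V/def2-TZVP//B3LYP-D3(BJ)/def2-SVP in the gas phase.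

What about the soft vibrations? The treatment of low modes after Grimme gives each vibration an entropy between that of a harmonic oscillator and that of a free rotor, closer to the rotor the softer the vibration, while zero-point energy and enthalpy stay harmonic. With it you arrive at a 32.5 kcal/mol barrier in free energy (low modes after Grimme, 1 atm) above the separated molecules at ωB97M-V/def2-TZVP//B3LYP-D3(BJ)/def2-SVP in the gas phase.

One choice remains, the standard state. The harmonic treatment now comes to a 29.3 kcal/mol barrier in free energy (harmonic, 1 M) above the separated molecules at ωB97M-V/def2-TZVP//B3LYP-D3(BJ)/def2-SVP in the gas phase. With the low modes after Grimme you have a 30.6 kcal/mol barrier in free energy (low modes after Grimme, 1 M) above the separated molecules at ωB97M-V/def2-TZVP//B3LYP-D3(BJ)/def2-SVP in the gas phase.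

Now keep the geometries as they are and change the level instead. On the geometries optimised at B3LYP-D3(BJ)/def2-SVP, the saddle point's and those of the minima on both sides, the barrier in electronic energy above the separated molecules in the gas phase comes to 14.2 kcal/mol at B3LYP-D3(BJ)/def2-SVP, 18.2 kcal/mol at B3LYP-D3(BJ)/def2-TZVP, 17.0 kcal/mol at M06-2X/6-311+G(d,p) and 18.6 kcal/mol at ωB97M-V/def2-TZVP. How far do the other levels stand from the one that made the geometries? Set against B3LYP-D3(BJ)/def2-SVP, B3LYP-D3(BJ)/def2-TZVP//B3LYP-D3(BJ)/def2-SVP raises the barrier, counted from the separated molecules, by 4.0 kcal/mol, both in electronic energy in the gas phase. Next, set against B3LYP-D3(BJ)/def2-SVP, M06-2X/6-311+G(d,p)//B3LYP-D3(BJ)/def2-SVP raises the barrier, counted from the separated molecules, by 2.8 kcal/mol, both in electronic energy in the gas phase.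

And where does the step lead? The reaction has a -38.2 kcal/mol reaction energy in electronic energy between the minima at the two ends of the path at B3LYP-D3(BJ)/def2-SVP in the gas phase. The path has a -41.7 kcal/mol reaction energy in electronic energy between the minima at the two ends of the path at ωB97M-V/def2-TZVP//B3LYP-D3(BJ)/def2-SVP in the gas phase.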